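The groups at the reacting atoms can be read straight off the drawing: `CC(=O)OC[C:5]#[N+:4][CH-:9][C:3](C)=[CH2:2]>>CC(=O)OC[C:5]1=[N:4][CH:9]=[C:3](C)[CH2:2]1`. As drawn, from left to right, this step is a 1,5-electrocyclisation of a C-vinyl nitrile ylide. C5 carries a methylene group that bears an acetate ester, and a triple bond joins it to N4, which has the formal positive charge. N4 is bonded to C9, a carbon with one hydrogen and the formal negative charge. C9 is attached to C3, which carries a methyl group and is joined by a double bond to C2, a methylene end. C5 and C2 stand at the two ends of this open five-atom chain. In the step, C5-C2 forms and closes the chain. C3-C2 drops to a single bond, and C9-C3 rises to a double bond. The product `CC(=O)OC[C:5]1=[N:4][CH:9]=[C:3](C)[CH2:2]1` has a new five-membered ring of four carbons and one nitrogen and carries no formal charges, and C5 now bears a double bond to N4 in place of the triple bond. The geometries come from B3LYP-D3(BJ)/def2-SVP; the barriers, electronic energies in the gas phase, count from the reactant at its lowest located minimum. -3.1 kcal/mol: by so much this step's barrier moves from M06-2X/def2-TZVP, 15.3 kcal/mol, to ωB97M-V/def2-TZVP, 12.2 kcal/mol. The moves of 145 steps computed alike in its class have the median -3.0 kcal/mol; eight of ten are found in the span from -3.4 kcal/mol to -2.6 kcal/mol: this step lies inside that span. For a next step of this class computed alike, add the class's median to its barrier at M06-2X/def2-TZVP and allow 0.4 kcal/mol either way for the barrier at ωB97M-V/def2-TZVP: in the class itself that held for eight of ten or more of the steps. The bare distance between this step's two barriers is 3.1 kcal/mol; the median puts the sum at 12.3 kcal/mol, a distance of 0.1 kcal/mol: within the allowance. The 145 steps counted include this step.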